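`C[N@@+:9](c1ccccc1)([CH2:5][C:3]#[CH:1])[O-:2]>>C[N:9](c1ccccc1)[O:2][CH:1]=[C:3]=[CH2:5]`

`C[N@@+:9](c1cccc(C#N)c1)([CH2:5][C:3]#[CH:1])[O-:2]>>C[N:9](c1cccc(C#N)c1)[O:2][CH:1]=[C:3]=[CH2:5]`

Taken from left to right as drawn, each of the two reactions is a [2,3] shift of propargylamine N-oxides to O-allenyl hydroxylamines.

The single change between the two structures lies in the group on N9: the phenyl member carries a phenyl group there, and the 3-cyanophenyl member carries a 3-cyanophenyl group. On the left-hand side of each member stands an amine oxide. N9 bears a positive formal charge, O2 is bonded to it with a negative formal charge, and C5, a methylene carbon, links N9 through C3 to the terminal alkyne carbon C1. On the right-hand side stands an uncharged molecule in which O2 links N9 to C1, and C1, C3 and C5 form an allene that ends in a methylene group at C5. In both members the right-hand side has the new bond C1-O2, and C5-N9 is gone. C3-C5, drawn single on the left-hand side, rises to a double bond; C1-C3, drawn triple there, is drawn double on the right-hand side. On each side the varied group stands on N9, an atom whose bonds change. The cyano group itself stands on no such atom and next to none: one ring carbon separates its point of attachment from the ring carbon bonded to N9.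

Right-hand side less left-hand side, taken between the reactant and the product, each at its lowest located minimum: that is either member's reaction energy; reaction energies are ranked with their signs, the more negative being the lower, and not ranked at 1.0 kcal/mol or less apart; the reaction energies compared come from the single level B3LYP-D3(BJ)/def2-SVP, for the gas phase; the same structures, optimised at B3LYP-D3(BJ)/def2-SVP, are used for both kinds of energy, and the harmonic frequencies come from that level; free energy is meant at 298.15 K, with each molecule as an ideal gas at 1 atm.

The reaction energies in electronic energy are -25.5 kcal/mol (the phenyl member) and -26.6 kcal/mol (the 3-cyanophenyl member); the 3-cyanophenyl member's reaction energy is the lower of the two, by 1.1 kcal/mol.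

The phenyl member's reaction energy in free energy amounts to -27.3 kcal/mol, the 3-cyanophenyl member's to -28.4 kcal/mol; the two differ by 1.1 kcal/mol, with the 3-cyanophenyl member the lower.

Run the 3-cyanophenyl member's reaction forwards and the phenyl member's backwards, on paper: the energy of that exchange is the 3-cyanophenyl member's reaction energy less the phenyl member's.

The step from electronic energy to free energy changes the reaction energy of the phenyl member by -1.8 kcal/mol and that of the 3-cyanophenyl member by -1.8 kcal/mol: the difference stays at -1.1 kcal/mol, the same to the tenth.

For 46 counted pairs from 36 reactions of the class, a reaction energy shifts by 1.8 kcal/mol in the median, a difference by 0.3 kcal/mol (sizes only); eight in ten differences change by 1.0 kcal/mol at most; a lower member is named in electronic energy in 25 pairs; in free energy that member stays lower in 23, gives way in none, and the call is too close in 2; this pair was itself counted for the class.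

Looking ahead to the next pair of this class, carry the difference in electronic energy over unchanged; eight times out of ten the difference in free energy lies within 1.0 kcal/mol of that; the lower member stays the lower in 23 of 25 pairs that can be ranked; single reaction energies are shifted at least twice as much, 1.8 kcal/mol against 0.3 kcal/mol in the median; agreement between the two settings is counted; the accuracy of the harmonic treatment is a separate matter.

The rule holds exactly here: the difference is the same to the tenth at both settings; in electronic energy as in free energy, the lower reaction energy belongs to the 3-cyanophenyl member.

How often such an estimate holds was counted on some computed cases of the class; for further cases it may hold less often.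

For steps of this kind the more reliable ωB97M-V/def2-TZVP puts the electronic reaction energy about 6 kcal/mol higher than B3LYP-D3(BJ)/def2-SVP does.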